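`COC[N:9]=[N+:6]=[N-:4].CCO[CH:1]=[C:7](C)C`

To see which bonds have to be made, N9-C7 and N4-C1, start from the reaction as drawn: `COC[N:9]=[N+:6]=[N-:4].CCO[CH:1]=[C:7](C)C>>CCO[C@@H:1]1[N:4]=[N:6][N:9](COC)[C:7]1(C)C`. And what has to give way? No atom leaves, but C7-C1 drops to a single bond, and N9-N6 drops to a single bond.

Now read the partners. On the left stands `COC[N:9]=[N+:6]=[N-:4]`, whose N9 carries the methoxymethyl group, and beside it `CCO[CH:1]=[C:7](C)C`, where C1 carries the ethoxy group and one hydrogen while C7 carries two methyl groups. Where does each end of the nitrogen chain go? N9 goes to C7, the carbon with the two methyl groups, and N4 goes to C1, the carbon with the ethoxy group. C1 and C7 stay joined, so a ring closes: in `CCO[C@@H:1]1[N:4]=[N:6][N:9](COC)[C:7]1(C)C` you count five ring atoms, namely C1, N4, N6, N9 and C7.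

As drawn, from left to right, this step is a 1,3-dipolar cycloaddition of an azide to an alkene.

Between the two sides lies a saddle point, and there the reacting atoms form a ring of five atoms. You find that structure, and the minima on both sides, optimised at B3LYP-D3(BJ)/def2-SVP; each other level you meet here is a single point on those geometries. What is open, then? How high is the barrier at each level, how far apart do the levels put it, and what becomes of the reaction energy?

The level is B3LYP-D3(BJ)/def2-SVP in the gas phase, the energies are given in electronic energy and a barrier is counted from the separated molecules, unless something else is named.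

Take the levels one functional after another, and inside a functional one basis set after another. What happens at the first stop? From B3LYP-D3(BJ)/def2-SVP to M06-2X/6-311+G(d,p)//B3LYP-D3(BJ)/def2-SVP the barrier, counted from the separated molecules, rises by 5.7 kcal/mol; both barriers are in electronic energy in the gas phase. And at the next stop, on the same geometries? From B3LYP-D3(BJ)/def2-SVP to M06-2X/def2-TZVP//B3LYP-D3(BJ)/def2-SVP the barrier, counted from the separated molecules, rises by 9.9 kcal/mol; both barriers are in electronic energy in the gas phase. What about the last stop? From B3LYP-D3(BJ)/def2-SVP to ωB97X-D/def2-TZVP//B3LYP-D3(BJ)/def2-SVP the barrier, counted from the separated molecules, rises by 9.2 kcal/mol; both barriers are in electronic energy in the gas phase.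

Where do the barriers themselves stand? You begin from a 15.0 kcal/mol barrier in electronic energy above the separated molecules at B3LYP-D3(BJ)/def2-SVP in the gas phase. In the same order, the calculation next places a 20.7 kcal/mol barrier in electronic energy above the separated molecules at M06-2X/6-311+G(d,p)//B3LYP-D3(BJ)/def2-SVP in the gas phase. Then you meet a 24.9 kcal/mol barrier in electronic energy above the separated molecules at M06-2X/def2-TZVP//B3LYP-D3(BJ)/def2-SVP in the gas phase. Closing the row stands a 24.2 kcal/mol barrier in electronic energy above the separated molecules at ωB97X-D/def2-TZVP//B3LYP-D3(BJ)/def2-SVP in the gas phase.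

Now the other end of the path. What do you find for the whole step? You start with a reaction energy of -30.5 kcal/mol in electronic energy between the separate, relaxed molecules of the two sides at B3LYP-D3(BJ)/def2-SVP in the gas phase. Next you have a reaction energy of -33.8 kcal/mol in electronic energy between the separate, relaxed molecules of the two sides at M06-2X/6-311+G(d,p)//B3LYP-D3(BJ)/def2-SVP in the gas phase. Then comes a reaction energy of -28.8 kcal/mol in electronic energy between the separate, relaxed molecules of the two sides at M06-2X/def2-TZVP//B3LYP-D3(BJ)/def2-SVP in the gas phase. The row closes with a reaction energy of -29.2 kcal/mol in electronic energy between the separate, relaxed molecules of the two sides at ωB97X-D/def2-TZVP//B3LYP-D3(BJ)/def2-SVP in the gas phase.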